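`CC[CH:6](CC)[C:3](=O)[N:2]=[N+:5]=[N-:1]`

In the reactant the carbonyl carbon C3 carries three neighbours: the carbonyl oxygen, the alkyl carbon C6 and the nitrogen N2. C6 bears two ethyl groups and one hydrogen, and N2 opens a chain of three nitrogens, N2, N5 and N1. The reaction as drawn is `CC[CH:6](CC)[C:3](=O)[N:2]=[N+:5]=[N-:1]>>CC[CH:6](CC)[N:2]=[C:3]=O.[N:5]#[N:1]`. The step drawn here, read from left to right, is a Curtius rearrangement.

The reactant is an acyl azide, one open-chain molecule with no ring in it. N5 carries a formal positive charge and N1, the terminal atom, a formal negative charge, so the molecule is neutral overall. N2 is drawn with a single bond to C3 and a double bond to N5, and N5-N1 is drawn as a double bond. C3 and N2 bear no hydrogen. The one hydrogen on a reacting atom sits on C6 and stays there. The two ethyl groups on C6 are identical, so C6 is no stereocentre on either side of the arrow.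

C6-C3 breaks and C6-N2 forms in the same step, so C6 changes its partner from C3 to N2 and keeps its two ethyl groups and its hydrogen. N2-N5 breaks, and N5 and N1 leave as a separate molecule, dinitrogen, in which N5-N1 is drawn as a triple bond and both formal charges are gone. Of the three nitrogens of the reactant, one remains with the six carbons and the oxygen, and two end up in dinitrogen. The organic product is an isocyanate: C3-N2 rises to a double bond, C3 now bears two double bonds, one to N2 and one to the oxygen, and N2 bears C6 in place of N5.

Both barriers are electronic energies in the gas phase, counted from the reactant at its lowest located minimum, on geometries from B3LYP-D3(BJ)/def2-SVP. This step's barrier reads 33.4 kcal/mol at B3LYP-D3(BJ)/def2-SVP and 28.2 kcal/mol at B3LYP-D3(BJ)/def2-TZVP, a move by -5.2 kcal/mol. Among the 203 steps of its class computed alike the median move is -5.7 kcal/mol; between -6.8 kcal/mol and -5.2 kcal/mol lie eight of ten: this step lies at the upper edge of that span. Add the class's median to a barrier at B3LYP-D3(BJ)/def2-SVP: in eight of ten or more of these steps the sum lay within 1.1 kcal/mol of the barrier at B3LYP-D3(BJ)/def2-TZVP; on a next step of the class allow for as much. Tried on this step: 27.7 kcal/mol expected, 28.2 kcal/mol found at B3LYP-D3(BJ)/def2-TZVP: off by 0.5 kcal/mol, inside the allowance.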